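`CC/[CH:3]=[N+:9](\C)[CH2-:4].C[C:8]#[C:5]Br`

Look at the drawings before anything else. Every member carries a methyl group on N9, and C4 beside it is a bare methylene end with no group of its own. C3, on the other side of N9, holds the one group that varies. C3 is drawn double-bonded to N9, with the formal positive charge on N9 and the formal negative charge on C4. The other partner stays the same throughout: `C[C:8]#[C:5]Br`, an alkyne with a methyl group on C8 and a bromine on C5.

With the ethyl member as the model, the whole change is `CC/[CH:3]=[N+:9](\C)[CH2-:4].C[C:8]#[C:5]Br>>CC[C@@H:3]1[N:9](C)[CH2:4][C:5](Br)=[C:8]1C`. Two bonds form, C3-C8 and C4-C5. C8-C5, triple in the alkyne, drops to a double bond, and C3-N9 drops from a double to a single bond. The product holds a ring of five atoms: C3, N9, C4, C5 and C8. In that ring the varied group stands on the carbon next to the one with the methyl group, and the bromine stands on the carbon next to the methylene.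

As drawn, the five groups fall into two sets. Ethyl and methyl put a saturated carbon on C3, in `[CH2-:4]/[N+:9](C)=[CH:3]/CC` and `[CH2-:4]/[N+:9](C)=[CH:3]/C`. Cyano, vinyl and acetyl put a carbon with a multiple bond on C3, in `[CH2-]/[N+](C)=C/C#N`, `C=C/C=[N+](/[CH2-])C` and `[CH2-:4]/[N+:9](C)=[CH:3]/[C:2](C)=O`. In the acetyl member that carbon is C2, which is double-bonded to oxygen.

From these structures one would expect the barrier to depend on how the group on C3 deals with the charge of the azomethine ylide. The forecaster reasoned that a group able to spread that charge would stabilise the separated ylide and that this stabilisation would have to be given up on the way to the transition state. It reasoned that a plain alkyl group would leave the ylide reactive, and it expected that methyl would give the lowest barrier. The forecaster judged that ethyl would behave like methyl electronically but would bring a little extra size to C3, and that it would lie just above methyl. The vinyl group should spread the charge over its extra double bond and should land in the middle. The forecaster thought that the cyano group would stabilise the ylide more than vinyl and would come next. The forecaster expected that the acetyl group would spread the charge onto oxygen best of all and would have to twist as C3 pyramidalises, which would give the highest barrier of the set.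

Unless something else is named, an energy here is an electronic energy at ωB97M-V/def2-TZVP on geometries from B3LYP-D3(BJ)/def2-SVP in the gas phase, and a barrier is counted from the separated molecules. On the barriers themselves, the blind forecast that the barriers would rise in the order the methyl member, the ethyl member, the vinyl member, the cyano member and the acetyl member holds as far as the calculation tells them apart: in rising order of the barrier in electronic energy above the separated molecules at ωB97M-V/def2-TZVP//B3LYP-D3(BJ)/def2-SVP in the gas phase: the ethyl member, -1.4 kcal/mol, and the methyl member, -1.0 kcal/mol, about the same; the vinyl member, 0.2 kcal/mol; the cyano member, 2.4 kcal/mol; the acetyl member, 4.7 kcal/mol. Across the series that comes to a range of 6.1 kcal/mol between the lowest and the highest value of the barrier in electronic energy above the separated molecules at ωB97M-V/def2-TZVP//B3LYP-D3(BJ)/def2-SVP in the gas phase in the series.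

Which other quantity changes from member to member along with this climb? Begin with the reaction energies. In rising order of the reaction energy in electronic energy between the separate, relaxed molecules of the two sides at ωB97M-V/def2-TZVP//B3LYP-D3(BJ)/def2-SVP in the gas phase: the ethyl member, -99.8 kcal/mol; the methyl member, -98.6 kcal/mol; the vinyl member, -90.3 kcal/mol; the cyano member, -83.6 kcal/mol; the acetyl member, -81.9 kcal/mol. Does the reaction energy go along with the barrier here?

Among the five members, in every pair that differs in both, the lower barrier in electronic energy above the separated molecules at ωB97M-V/def2-TZVP//B3LYP-D3(BJ)/def2-SVP in the gas phase goes with the lower reaction energy between the separate, relaxed molecules of the two sides.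

Now the geometry at the transition state, with the distance C3-C8. In rising order of the length of C3-C8 at the transition state: the cyano member, 2.62 Å; the acetyl member, 2.66 Å; the vinyl member, 2.77 Å, and the ethyl member, 2.80 Å, and the methyl member, 2.80 Å, about the same. And does this distance go along with the barrier?

Among the five members, in six of the seven pairs that differ in both, the lower barrier in electronic energy above the separated molecules at ωB97M-V/def2-TZVP//B3LYP-D3(BJ)/def2-SVP in the gas phase goes with the longer C3-C8 distance at the transition state, in the other one with the shorter; in two further pairs the barrier differs though that distance does not.

The partner distance is C4-C5. In rising order of the length of C4-C5 at the transition state: the acetyl member, 2.31 Å; the cyano member, 2.39 Å; the vinyl member, 2.46 Å; the ethyl member, 2.66 Å, and the methyl member, 2.66 Å, about the same. Does this one go along with the barrier?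

Among the five members, in every pair that differs in both, the lower barrier in electronic energy above the separated molecules at ωB97M-V/def2-TZVP//B3LYP-D3(BJ)/def2-SVP in the gas phase goes with the longer C4-C5 distance at the transition state.

Bond orders come next. The bond orders are of Wiberg's kind, in the IAO basis, at B3LYP-D3(BJ)/def2-SVP. In the calculation, the transition state is early in all five members. Take the two alkyl members one at a time. C3-C8 has made 10% of its change in bond order at the transition state of the ethyl member, and C4-C5 has made 12% of its change in bond order. Put side by side, C4-C5 and C3-C8 are about equally far along at the transition state of the ethyl member. C3-C8 has made 10% of its change in bond order at the transition state of the methyl member, and C4-C5 has made 13% of its change in bond order. Likewise, at the transition state of the methyl member, C4-C5 and C3-C8 are about equally far along. That leaves the three members with a multiple bond on C3. C3-C8 has made 16% of its change in bond order at the transition state of the cyano member, and C4-C5 has made 22% of its change in bond order. C3-C8 has made 11% of its change in bond order at the transition state of the vinyl member, and C4-C5 has made 18% of its change in bond order. C3-C8 has made 16% of its change in bond order at the transition state of the acetyl member, and C4-C5 has made 25% of its change in bond order.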